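The 4-methylphenyl member is drawn as `Cc1ccc([C:8]2=[CH:6][O:9][C:2]2(C)C)cc1>>Cc1ccc([C:8]([CH:6]=[O:9])=[C:2](C)C)cc1`, and the propanoyl member as `CCC(=O)[C:8]1=[CH:6][O:9][C:2]1(C)C>>CCC(=O)[C:8]([CH:6]=[O:9])=[C:2](C)C`.

Read from left to right, both reactions drawn here are of one class: each is a four-electron ring opening of a 2H-oxete.

What stays the same in both reactions is the four-membered ring and the way it opens. In each reactant the ring consists of C2, O9, C6 and C8. C8 and C6 are joined by a double bond, C6 carries one hydrogen and is bonded to O9, and C2 carries two methyl groups and is bonded to O9 and C8. In both members O9-C2 breaks, and the ring becomes an open chain. No bond forms between atoms that are apart in the reactant. As drawn, O9-C6 rises to a double bond, C8-C2 rises to a double bond, and C6-C8 drops to a single bond. The one group that is changed stands directly on C8, a reacting atom bonded to C2. In the 4-methylphenyl member, C8 bears an aromatic ring with a methyl group at the position opposite the point of attachment. In the propanoyl member, C8 bears the carbonyl carbon of a ketone, with an ethyl group beyond it. Each product is an aldehyde, with C6 as the aldehyde carbon and O9 as its oxygen. C6 is attached to C8, and the double bond between C8 and C2 leaves both methyl groups on C2.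

Which barrier is the lower is said only for gaps over 1.0 kcal/mol; for either member a barrier is the height above the reactant at its lowest located minimum; the barriers are told at B3LYP-D3(BJ)/def2-SVP, in the gas phase, all of them; both kinds of energy are asked on one set of geometries, optimised at B3LYP-D3(BJ)/def2-SVP, with the harmonic frequencies from there; a free energy here means 298.15 K and an ideal gas at 1 atm for every molecule.

The 4-methylphenyl member comes to a barrier of 24.7 kcal/mol in electronic energy, the propanoyl member to one of 19.7 kcal/mol, a gap of 5.0 kcal/mol with the propanoyl member as the lower.

In free energy the calculation gives 22.5 kcal/mol for the 4-methylphenyl member and 17.6 kcal/mol for the propanoyl member; the propanoyl member's is the lower by 4.9 kcal/mol.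

The barriers move by -2.2 kcal/mol for the 4-methylphenyl member and by -2.1 kcal/mol for the propanoyl member between electronic energy and free energy; with its sign, as the propanoyl member's barrier less the 4-methylphenyl member's, the gap reads -5.0 kcal/mol and then -4.9 kcal/mol: a move of 0.1 kcal/mol.

Taking the counted pairs of the class together, 368 pairs of 264 reactions, a single barrier moves by a median of 1.9 kcal/mol, the gap of a pair by a median of 0.4 kcal/mol, signs left aside; eight of ten gaps keep within 1.0 kcal/mol; among the 296 pairs with a called gap in electronic energy the order is the same in free energy for 282, the other way round for none and too close to call for 14; this pair is among those counted.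

If a further pair of this class is in question, take the gap in electronic energy as the estimate of the gap in free energy, usually to within 1.0 kcal/mol; a single barrier is another matter: its median move, 1.9 kcal/mol, is at least twice the gap's, 0.4 kcal/mol; how true the harmonic treatment is lies outside these numbers.

For this pair the gap's move is 0.1 kcal/mol: within the 1.0 kcal/mol of eight in ten; and the order stands: the lower barrier is the propanoyl member's in electronic energy and in free energy.

How often such an estimate holds was counted on some computed cases of the class; for further cases it may hold less often.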